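In `[H]/[N:2]=[C:8](\O)[CH:4](O)[C:5]#N` the imine nitrogen N2 carries one hydrogen and is doubly bonded to C8, which also bears a hydroxyl group. C8 is joined by a single bond to C4, and C4 holds a hydrogen, a second hydroxyl group and the cyano carbon C5. The product `N#[C:5][NH:2]/[C:8](O)=[CH:4]/O` keeps every atom but places the cyano group elsewhere: C5 now sits on N2. Reading one drawing against the other, C4-C5 breaks and N2-C5 forms; C8-N2 drops to a single bond, and C4-C8 rises to a double bond. The whole change is the passage of a cyano group from carbon to nitrogen across the C8 centre. N2, C8, C4 and C5 are the reacting atoms, and at the saddle point they form a ring of four atoms.

The saddle point and the minima on both sides of it were optimised at B3LYP-D3(BJ)/def2-SVP in the gas phase; every other level treated below is a single point on those geometries. Two things are then open. How high is the barrier for this migration? And how does the number differ when the energy is evaluated at another level? On the convention for the energies, what follows is electronic energy at B3LYP-D3(BJ)/def2-SVP in the gas phase wherever nothing else is named, with each barrier counted from the minimum at the reactant end of the path.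

The shifts are taken before the barriers themselves. The nearest variation keeps everything but the dispersion correction: at B3LYP-D3(BJ)/def2-SVP, in electronic energy, the D3(BJ) dispersion term moves the barrier, counted from the minimum at the reactant end of the path, by 0.3 kcal/mol, which counts as about the same. Next come the two levels with the triple-zeta basis set. For the one, set against B3LYP-D3(BJ)/def2-SVP, M06-2X/def2-TZVP//B3LYP-D3(BJ)/def2-SVP raises the barrier, counted from the minimum at the reactant end of the path, by 2.7 kcal/mol, both in electronic energy in the gas phase. For the other, set against B3LYP-D3(BJ)/def2-SVP, ωB97M-V/def2-TZVP//B3LYP-D3(BJ)/def2-SVP raises the barrier, counted from the minimum at the reactant end of the path, by 2.6 kcal/mol, both in electronic energy in the gas phase.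

What these shifts show is limited to this one saddle point and these four levels; they carry no statement on which value is to be trusted. In the same sequence of levels, the barriers are as follows: with the saddle point and the minima on both sides kept as optimised at B3LYP-D3(BJ)/def2-SVP, the barrier in electronic energy above the minimum at the reactant end of the path in the gas phase comes to 65.7 kcal/mol at B3LYP-D3(BJ)/def2-SVP, 65.4 kcal/mol at B3LYP/def2-SVP, 68.5 kcal/mol at M06-2X/def2-TZVP and 68.3 kcal/mol at ωB97M-V/def2-TZVP.

What remains is the energy balance between the two minima. At the geometry's own level the calculation yields a reaction energy in electronic energy between the minima at the two ends of the path at B3LYP-D3(BJ)/def2-SVP in the gas phase that comes to 10.8 kcal/mol. With the dispersion term left out, the result is a reaction energy in electronic energy between the minima at the two ends of the path at B3LYP/def2-SVP//B3LYP-D3(BJ)/def2-SVP in the gas phase that comes to 10.3 kcal/mol. The first of the two single points with the triple-zeta basis set gives a reaction energy in electronic energy between the minima at the two ends of the path at M06-2X/def2-TZVP//B3LYP-D3(BJ)/def2-SVP in the gas phase that comes to 11.2 kcal/mol. The second of them returns a reaction energy in electronic energy between the minima at the two ends of the path at ωB97M-V/def2-TZVP//B3LYP-D3(BJ)/def2-SVP in the gas phase that comes to 13.7 kcal/mol.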